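How high is the barrier of this step, and how far does that number depend on the level of theory?

Good question, and the place to begin is the drawing: `Fc1ccc([C:3]#[N+:4][CH2-:9])cc1.[CH:7]#[CH:6]>>Fc1ccc([C:3]2=[N:4][CH2:9][CH:6]=[CH:7]2)cc1`. On the left, C3 carries a fluorophenyl ring and is joined by a triple bond to N4, which bears a formal plus charge. N4 is joined to C9, a methylene end with a formal minus charge. The other partner is acetylene: C6 and C7 each hold one hydrogen and nothing else. On the right the formal charges are gone, and the five atoms C3, N4, C9, C6 and C7 make up a ring. So two bonds form, C3-C7 and C9-C6. C7-C6 and C3-N4, drawn triple on the left, stand as double bonds in the ring, and the fluorophenyl ring stays on C3. As drawn, from left to right, this step is a 1,3-dipolar cycloaddition of a nitrile ylide to an alkyne.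

Two questions are open now. How high does the saddle point between these two sides lie? And what number comes out when the energies of the same structures are taken at other levels?

The saddle point and the minima on both sides were optimised at B3LYP-D3(BJ)/def2-SVP, and each further level below is a single point on those geometries. The level is B3LYP-D3(BJ)/def2-SVP in the gas phase, the energies are given in electronic energy and a barrier is counted from the separated molecules, unless something else is named. Starting there, the calculation finds a 4.9 kcal/mol barrier in electronic energy above the separated molecules at B3LYP-D3(BJ)/def2-SVP in the gas phase. Between the two ends of the step lies a reaction energy that comes to -95.2 kcal/mol in electronic energy between the separate, relaxed molecules of the two sides at B3LYP-D3(BJ)/def2-SVP in the gas phase.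

Now for the other levels, one at a time. The next level keeps the functional and the dispersion term of the geometry's own level and changes the basis set. Its single points give a 6.1 kcal/mol barrier in electronic energy above the separated molecules at B3LYP-D3(BJ)/def2-TZVP//B3LYP-D3(BJ)/def2-SVP in the gas phase. For the whole step they give a reaction energy that comes to -89.7 kcal/mol in electronic energy between the separate, relaxed molecules of the two sides at B3LYP-D3(BJ)/def2-TZVP//B3LYP-D3(BJ)/def2-SVP in the gas phase. In electronic energy in the gas phase, the change from B3LYP-D3(BJ)/def2-SVP to B3LYP-D3(BJ)/def2-TZVP//B3LYP-D3(BJ)/def2-SVP raises the barrier, counted from the separated molecules, by 1.2 kcal/mol.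

Next stands a level with another basis set and the dispersion term left off. The step there has an 8.0 kcal/mol barrier in electronic energy above the separated molecules at B3LYP/6-31G(d)//B3LYP-D3(BJ)/def2-SVP in the gas phase. Its two ends are separated by a reaction energy that comes to -94.2 kcal/mol in electronic energy between the separate, relaxed molecules of the two sides at B3LYP/6-31G(d)//B3LYP-D3(BJ)/def2-SVP in the gas phase. In electronic energy in the gas phase, the change from B3LYP-D3(BJ)/def2-SVP to B3LYP/6-31G(d)//B3LYP-D3(BJ)/def2-SVP raises the barrier, counted from the separated molecules, by 3.1 kcal/mol.

Three levels with other functionals remain. The first of them shares its basis set with the level just before it. Its single points yield a 6.0 kcal/mol barrier in electronic energy above the separated molecules at M06-2X/6-31G(d)//B3LYP-D3(BJ)/def2-SVP in the gas phase. The whole step comes with a reaction energy that comes to -101.6 kcal/mol in electronic energy between the separate, relaxed molecules of the two sides at M06-2X/6-31G(d)//B3LYP-D3(BJ)/def2-SVP in the gas phase.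

The second of them uses the basis set met in the first single point. Here the step has a 4.6 kcal/mol barrier in electronic energy above the separated molecules at PBE0-D3(BJ)/def2-TZVP//B3LYP-D3(BJ)/def2-SVP in the gas phase. Its two ends are separated by a reaction energy that comes to -102.1 kcal/mol in electronic energy between the separate, relaxed molecules of the two sides at PBE0-D3(BJ)/def2-TZVP//B3LYP-D3(BJ)/def2-SVP in the gas phase. In electronic energy in the gas phase, the change from B3LYP-D3(BJ)/def2-SVP to PBE0-D3(BJ)/def2-TZVP//B3LYP-D3(BJ)/def2-SVP moves the barrier, counted from the separated molecules, by 0.3 kcal/mol: the two values count as about the same.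

The third uses that basis set again. The step now shows an 8.3 kcal/mol barrier in electronic energy above the separated molecules at ωB97X-D/def2-TZVP//B3LYP-D3(BJ)/def2-SVP in the gas phase. For its two ends there is a reaction energy that comes to -97.4 kcal/mol in electronic energy between the separate, relaxed molecules of the two sides at ωB97X-D/def2-TZVP//B3LYP-D3(BJ)/def2-SVP in the gas phase. In electronic energy in the gas phase, the change from B3LYP-D3(BJ)/def2-SVP to ωB97X-D/def2-TZVP//B3LYP-D3(BJ)/def2-SVP raises the barrier, counted from the separated molecules, by 3.4 kcal/mol.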